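How does this open chain close to a ring, and what does that cost?

Let's begin with the drawn reactant, `CO[C:4](=[CH2:6])[N-:8][N+:2]#[C:9]c1ccncc1`. C4 carries a methoxy group and is double-bonded to the methylene end, C6. C4 is also bonded to N8, which bears the formal negative charge. N8 is bonded to N2, which bears the formal positive charge and is triple-bonded to C9. C9 carries a pyridine ring, joined through the carbon opposite the pyridine nitrogen. So the chain has a methylene carbon at one end and a carbon bearing the pyridine ring at the other.

The drawn product is `CO[C:4]1=[N:8][N:2]=[C:9](c2ccncc2)[CH2:6]1`. As drawn, from left to right, this step is a 1,5-electrocyclisation of an N-vinyl nitrile imine.

Compare the two drawings. C9-C6 forms. The product's ring has five atoms. N8-C4 rises to a double bond, and C4-C6 drops to a single bond. C9-N2 is drawn triple in the reactant and double in the product. N8-N2 is drawn single on both sides. The methoxy group stays on C4, and the pyridine ring stays on C9.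

This leaves some open questions. How close are the two ends at the transition state? How far has each bond moved there? Does charge pass between the ends on the way up?

Before the answers, a word on terms: the charges are IAO charges and the bond orders are of Wiberg's kind, in the IAO basis, at B3LYP-D3(BJ)/def2-SVP. The optimised saddle point has a C9-C6 distance of 2.50 Å at the transition state, set against a C9-C6 distance of 1.51 Å at the product end of the path. The new link has a C9-C6 bond order of 0.29 at the transition state, and C9-C6 has made 24% of its change in bond order. Around the rest of the forming ring, the structure carries an N8-C4 bond order of 1.23 and a C4-C6 bond order of 1.49. On the nitrogen side, it carries an N8-N2 bond order of 1.37 and a C9-N2 bond order of 2.02. This is an early transition state. Along the path the bonds change in one stage.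

For the charge, the calculation places -0.43 e on C6 at the reactant end of the path and -0.43 e on C6 at the transition state. On the other end it places 0.06 e on C9 at the reactant end of the path and 0.06 e on C9 at the transition state.

How high is the climb, then, and where does it end? What follows is free energy (harmonic, 1 M) at ωB97X-D/def2-TZVP on geometries from B3LYP-D3(BJ)/def2-SVP in the gas phase, with each barrier counted from the reactant at its lowest located minimum, wherever nothing else is named. The calculation gives the step a 16.1 kcal/mol barrier at ωB97X-D/def2-TZVP//B3LYP-D3(BJ)/def2-SVP in the gas phase, in free energy (harmonic, 1 M), above the reactant at its lowest located minimum. Its end point comes out with a reaction energy of -48.7 kcal/mol at ωB97X-D/def2-TZVP//B3LYP-D3(BJ)/def2-SVP in the gas phase, in free energy (harmonic, 1 M), between the reactant and the product, each at its lowest located minimum.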